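`CC(=O)[C:4]#[N+:1][O-:3].COc1ccc(C[C:5]#[CH:6])cc1`

Five atoms make up the ring in which the bonds change at the saddle point: C4, N1, O3, C6 and C5, taken in that order around it. They belong to this reaction as drawn: `CC(=O)[C:4]#[N+:1][O-:3].COc1ccc(C[C:5]#[CH:6])cc1>>COc1ccc(C[c:5]2[c:4](C(C)=O)[n:1][o:3][cH:6]2)cc1`.

The step drawn here, read from left to right, is a 1,3-dipolar cycloaddition of a nitrile oxide to an alkyne.

What does the ring take from the nitrile oxide `CC(=O)[C:4]#[N+:1][O-:3]`? It takes a chain of three atoms, C4, N1 and O3. C4 is triply bonded to N1, N1 carries the formal positive charge, and O3, bonded to N1 alone, carries the formal negative charge. C4 also bears an acetyl group, whose carbonyl carbon is its direct neighbour.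

What does the ring take from the alkyne `[CH:6]#[C:5]Cc1ccc(OC)cc1`? It takes the two carbons of the triple bond, C5 and C6. The alkyne is terminal: C6 bears one hydrogen, and C5 bears a methylene group. That methylene group links C5 to a benzene ring, which has a methoxy group at the position opposite the methylene.

Which bonds are new? Two bonds form, C4-C5 and O3-C6. Each joins an end of the three-atom chain to an end of the alkyne: carbon C4 goes to C5, the alkyne carbon with the methylene group, and oxygen O3 goes to C6, the alkyne carbon with the hydrogen.

What becomes of the bonds already present? No bond between these atoms breaks. In a drawing of the product with alternating ring bonds, the triple bonds C4-N1 and C5-C6 each drop to a double bond.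

What stands at each ring atom in the product `COc1ccc(C[c:5]2[cH:6][o:3][n:1][c:4]2C(C)=O)cc1`? This molecule is an isoxazole. The acetyl group stays on C4, the methylene group with its methoxy-bearing benzene ring stays on C5, and the hydrogen stays on C6. N1 and O3 carry no group, and they are bonded to each other in the ring. The acetyl group and the methylene group now stand on neighbouring ring atoms, C4 and C5.

How far a bond has come means the share that it has made of its change in Wiberg bond order between the path's two ends; energies are electronic, at B3LYP-D3(BJ)/def2-SVP, in the gas phase, counted from the complex of the two partners. 17.5 kcal/mol up to the saddle point, -74.3 kcal/mol from end to end of the path. The saddle point in numbers: C4-C5 2.19 Å (bond order 0.28) and O3-C6 2.37 Å (bond order 0.21).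

The 120 steps of its class, computed alike, have a median of 18% for how far the two forming bonds have come at the saddle point, and eight of ten lie between 16% and 20%; here it is 21% on the mean: this step lies at the upper edge of that span, within a point of its end. Of these steps the half with a reaction energy of -76.2 kcal/mol or under has its saddle points at a median of 17%, the other half at 19%: in this class the bonds have come less far at the saddle points of the more downhill steps; this step is of the less downhill half. Taken class by class, 116 classes computed alike: the classes' saddle points lie at a median of 27% in the third with the most downhill median reaction energies (-107.7 kcal/mol to -31.9 kcal/mol), 40% in the middle third, 51% in the third at the uphill end (-6.0 kcal/mol to +37.8 kcal/mol); this step's class, at -76.2 kcal/mol, belongs to the first third; for related steps textbooks know this direction, the more downhill the earlier the saddle point, as the Hammond postulate. Within 2 points of the median of this step's class: there lie eight of ten or more of its steps, and so much a next step of the class has to allow for; less far the more downhill that next step is.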